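Describe the path of the step `CC(=O)N(C)c1ccc(-[c:9]2[n:1][n:4][n:3](C)[n:5]2)o1>>CC(=O)N(C)c1ccc([C:9]#[N+:5][N-:3]C)o1.[N:1]#[N:4]`: which bonds change, where does the transition state lie, and how high is the barrier?

C9 carries a furan ring, and the other substituted carbon of that furan bears a nitrogen with a methyl group and an acetyl group. N3 carries a methyl group. The ring of `CC(=O)N(C)c1ccc(-[c:9]2[n:1][n:4][n:3](C)[n:5]2)o1` is five-membered, with one carbon and four nitrogens. N1 stands next to C9, N4 stands next to N3, and N5 lies between C9 and N3. C9-N1 breaks and N3-N4 breaks, so N1 and N4 leave joined as `N#N`. C9, N5 and N3 stay in one chain in `C[N-:3][N+:5]#[C:9]c1ccc(N(C)C(C)=O)o1`, drawn with a triple bond between C9 and N5 and a negative charge on N3, which keeps its methyl group.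

The step drawn here, read from left to right, is a loss of dinitrogen from a 2,5-disubstituted tetrazole to a nitrile imine.

The forecaster reasoned that the ring would be thermally robust and that two ring bonds breaking at once would make the climb costly. It expected the furan group to ease that cost by donating electron density. The forecaster thought N3-N4 would be the weaker bond, and it expected N3-N4 to stretch before C9-N1. It reasoned that the nitrile imine and dinitrogen would lie above the tetrazole, so the transition state should look like the products and come late. The forecaster expected one concerted passage with no intermediate.

Now the path itself. For all that comes, energies are given in electronic energy at B3LYP-D3(BJ)/def2-SVP in the gas phase, unless something else is named, and a barrier is counted from the minimum at the reactant end of the path. Likewise, the bond orders are of Wiberg's kind, in the IAO basis.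

The bonds to watch are C9-N1 and N3-N4. At 2% of the stretch of the path in which the bonds change the electronic energy at B3LYP-D3(BJ)/def2-SVP in the gas phase is 10.2 kcal/mol above the minimum at the reactant end of the path, with C9-N1 at 1.38 Å (bond order 1.25), N3-N4 at 1.42 Å (1.18).

Where on this stretch does the saddle point lie? The transition state comes at 51% of the stretch of the path in which the bonds change. The blind forecast that the transition state would be late holds: the two breaking bonds have made 65% of their change in bond order at the transition state, on average: by that measure (under 40% early, over 60% late) it is late; where it lies on the way, in per cent of the stretch, is another measure.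

How high is the saddle point? The calculation gives a barrier in electronic energy above the minimum at the reactant end of the path at ωB97M-V/def2-TZVP//B3LYP-D3(BJ)/def2-SVP in the gas phase that comes to 50.4 kcal/mol. Beside it stands a barrier in electronic energy above the minimum at the reactant end of the path at B3LYP-D3(BJ)/def2-SVP in the gas phase that comes to 42.9 kcal/mol. The blind forecast of 40.0 kcal/mol for the barrier in electronic energy above the minimum at the reactant end of the path at B3LYP-D3(BJ)/def2-SVP in the gas phase lies 2.9 kcal/mol under the calculated value.

As to the sequence of the two breaking bonds, the blind forecast that N3-N4 would change before C9-N1 along the path stays open: the calculation does not settle it. On the shape of the path, the forecast that the path would run in one stage holds: the path has a single stage.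

Back to C9-N1 and N3-N4: at 100% of the stretch of the path in which the bonds change the electronic energy at B3LYP-D3(BJ)/def2-SVP in the gas phase is 28.4 kcal/mol above the minimum at the reactant end of the path, with C9-N1 at 2.43 Å (bond order 0.08), N3-N4 at 2.54 Å (0.07).

At 100% of that stretch the path is not yet at its end: the energy there lies 7.7 kcal/mol above the minimum at the product end of the path. The step has a reaction energy of 20.7 kcal/mol in electronic energy between the minima at the two ends of the path at B3LYP-D3(BJ)/def2-SVP in the gas phase.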